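Note to self, one step, read from the drawing: `o1c(ccc1)-c1cc2c([n:9]n1)n[nH]c2NC(=O)NCC.[CH3:3][Cl:4]>>c1(ccco1)-c1n[n+:9](c2c(c1)c(NC(=O)NCC)[nH]n2)[CH3:3].[Cl-:4]`. N9 is a ring nitrogen carrying no hydrogen, and its two ring neighbours are a second ring nitrogen and a ring-fusion carbon. The furan ring stands on the ring carbon just beyond that second nitrogen. The ethylurea chain stands on the fused five-membered ring, on the carbon next to the ring nitrogen that bears hydrogen. C3 is a methyl carbon: three hydrogens and Cl4 are all it carries. On the right of the arrow, N9 has a formal plus charge and carries C3, and Cl4 is a chloride anion. N9-C3 forms. C3-Cl4 breaks. As drawn, the step is an SN2 attack on an alkyl halide by the ring nitrogen of a pyridine-type ring.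

How high is the saddle point of this step? Is that height one number, or does it move with the kind of energy and with the zero of the count?

The zero is the separate molecules, with gas-phase electronic energy, except where stated. The energies and structures stem from OrbMol v2, a neural network potential. For the bare height, this step shows a barrier that comes to 30.7 kcal/mol above the isolated molecules, in electronic energy. The path started from a single initial conformer.

Next on my list is free energy, with the low modes treated after Grimme. In that treatment each vibration's entropy lies between that of a harmonic oscillator and that of a free rotor, the softer vibrations sitting closer to the rotor, while zero-point energy and enthalpy stay harmonic. In free energy, the same saddle point shows a barrier that comes to 42.6 kcal/mol above the isolated molecules, in free energy (298 K, 1 atm, low modes after Grimme). Put as a shift, free energy in place of electronic energy raises the barrier counted from the separate molecules by 11.9 kcal/mol.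

Now the zero. What becomes of these numbers when the two partners are counted as one bound unit? Back in electronic energy, the saddle point shows a barrier that comes to 34.6 kcal/mol above the partners' complex, in electronic energy, and from the two partners' complex the electronic barrier is 3.9 kcal/mol higher than from the separate molecules. In free energy, the same saddle point shows a barrier that comes to 36.8 kcal/mol above the partners' complex, in free energy. The potential approximates ωB97M-V in def2-TZVPD.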